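The bonds to be made and broken are named by the labels of the reaction as drawn: `C[C:8](=[CH2:5])[CH-:6][N+:7](Cc1ccccc1)=[CH2:4]>>C[C:8]1=[CH:6][N:7](Cc2ccccc2)[CH2:4][CH2:5]1`. The step drawn here, read from left to right, is a 1,5-electrocyclisation of a C-vinyl azomethine ylide. C4-C5 is the new bond on the product side, and it closes the ring; no pair of atoms bonded in the reactant stands apart in the product. The reactant is an open chain that runs from the methylene end C4 through N7, C6 and C8 to the methylene end C5. It carries a formal positive charge on N7 and a formal negative charge on C6, and its two drawn double bonds are N7-C4 and C8-C5. N7-C4 drops to a single bond. C8-C5 drops to a single bond. C6-C8 rises to a double bond. The product is a neutral five-membered ring with one nitrogen atom, N7, and four carbon atoms. At the reacting atoms, C8 bears a methyl group, N7 bears a benzyl group, and C6 bears one hydrogen. C4 and C5 are methylene carbons on both sides of the arrow.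

The class is one in which one molecule becomes another; both reaction energies are taken between the reactant and the product, each at its lowest located minimum, the reactant side's energy being taken off the product side's; everything here is at B3LYP-D3(BJ)/def2-SVP in the gas phase, the geometries and harmonic frequencies too. In electronic energy the reaction energy is -39.4 kcal/mol, with zero-point energy -37.7 kcal/mol: this step's correction comes to +1.7 kcal/mol. Every vibration keeps some energy even at absolute zero, its zero-point energy; the number of molecules stays the same, so no free motion is traded for vibration: the correction comes from vibrations that have grown stiffer or softer. Leaving the class aside and counting all 14,077 computed steps in which one molecule becomes another, none larger than 26 non-hydrogen atoms, 0.0 kcal/mol is the median correction, and from -0.9 kcal/mol to +1.8 kcal/mol lie four in five; for a step whose class is not counted, that gives: the electronic reaction energy as it stands, margin 1.8 kcal/mol. The 124 steps counted for this class have their median correction at +2.1 kcal/mol, and four in five of the corrections lie between +1.8 kcal/mol and +2.5 kcal/mol; the step told here stands under that range. On a further step of the class the estimate of the reaction energy with zero-point energy is its electronic reaction energy plus 2.1 kcal/mol, give or take 0.4 kcal/mol, as far as that range reaches from the median; it is the correction's spread that the margin measures: how accurate the reaction energy is at this level is another matter. Here the rule by the count of molecules leaves -39.4 kcal/mol as it stands, and the calculation gives -37.7 kcal/mol: a gap of 1.7 kcal/mol, inside that rule's margin of 1.8 kcal/mol. The class's rule on this step: -39.4 kcal/mol plus 2.1 kcal/mol gives -37.3 kcal/mol, 0.4 kcal/mol from the computed -37.7 kcal/mol, inside the class's margin of 0.4 kcal/mol; on this step the class's rule is the closer of the two; since the class's margin is the longer side of the class's range, a step beyond the end nearer the median can still lie inside that margin.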